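`[CH:5]#[N+:7][NH-:1].CC(=O)O[C:9]1=[CH:4]CCC1`

The bonds to account for are C5-C4 and N1-C9, both absent on the left of the reaction as drawn: `[CH:5]#[N+:7][NH-:1].CC(=O)O[C:9]1=[CH:4]CCC1>>CC(=O)O[C@:9]12CCC[C@H:4]1[CH:5]=[N:7][NH:1]2`. The step drawn here, read from left to right, is a 1,3-dipolar cycloaddition of a nitrile imine to an alkene. The first molecule on the left, `[CH:5]#[N+:7][NH-:1]`, is a chain of three heavy atoms. C5 carries one hydrogen and is triple-bonded to N7, which bears the formal positive charge; N7 is singly bonded to N1, which carries one hydrogen and the formal negative charge. The second molecule, `CC(=O)O[C:9]1=[CH:4]CCC1`, is a five-membered carbon ring with its double bond between C9 and C4. C9 carries the oxygen of an acetate ester group, and C4 carries one hydrogen. The right side holds one molecule, `CC(=O)O[C@:9]12CCC[C@H:4]1[CH:5]=[N:7][NH:1]2`, with no formal charges. C5-C4 forms between the chain's carbon end and the ring carbon bearing hydrogen. N1-C9 then closes a new five-membered ring of C9, C4, C5, N7 and N1, fused to the carbon ring along C4-C9. The drawing shows no bond lost outright: C4-C9 drops to a single bond, and C5-N7 goes from triple to double. C9 is now bonded to the acetate oxygen, N1, C4 and a ring methylene, and both C4 and C9 are drawn as stereocentres. Electronic energies in the gas phase are used throughout; the two levels differ in how the energy is computed, not in the structures: the geometries are those of B3LYP-D3(BJ)/def2-SVP; reaction energies are differences between the separate, relaxed molecules of the two sides. At B3LYP-D3(BJ)/def2-SVP this step's reaction energy is -69.7 kcal/mol; at ωB97M-V/def2-TZVP it is -75.6 kcal/mol; that is a shift of -5.9 kcal/mol. Among the 323 steps counted for this class, the shift has a median of -5.1 kcal/mol, eight of ten from -6.4 kcal/mol to -2.9 kcal/mol; among those counted, this step lies inside that span. For a further step in this class, take 5.1 kcal/mol off its reaction energy at B3LYP-D3(BJ)/def2-SVP to estimate the one at ωB97M-V/def2-TZVP, give or take 2.2 kcal/mol, that span's farthest reach from its median; such a margin covers the move from one level to the other and says nothing of the error left at the second. On this step: -69.7 kcal/mol less 5.1 kcal/mol gives -74.8 kcal/mol, against -75.6 kcal/mol at ωB97M-V/def2-TZVP; the two values lie 0.8 kcal/mol apart, inside the margin.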